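Look first at what sits on the reacting atoms. In `Fc1ccc([C:8]#[N+:9][O-:7])cc1` the carbon C8 carries the fluorophenyl ring and is joined through N9 to the oxygen O7, which bears the formal negative charge while N9 bears the positive one. In `CO[C:4]#[C:3]C` the alkyne carbon C4 carries the methoxy group and C3 carries a methyl group. What has to happen to reach `CO[c:4]1[c:8](-c2ccc(F)cc2)[n:9][o:7][c:3]1C`? C8-C4 forms and O7-C3 forms, and the reacting atoms make a ring of five atoms at the transition state.

How high would you put the barrier from the drawing alone? The forecaster reasoned that C8 is the electrophilic end of the nitrile oxide. It thought the methoxy group pushes electron density onto C3, and it thought C4 is left the poorer carbon. The forecaster concluded that joining C8 to C4 is the mismatched orientation, so it expected a penalty on top of an otherwise easy addition. It also expected some contact between the aryl ring and the methoxy group to add to the cost. For the reaction energy, the forecaster argued that two pi bonds are traded for two sigma bonds, and it expected a strong release of energy from the new isoxazole ring.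

Now you need an energy, and with it a convention: what follows is electronic energy at ωB97M-V/def2-TZVP on geometries from B3LYP-D3(BJ)/def2-SVP in the gas phase wherever nothing else is named, with each barrier counted from the complex of the two partners. For this saddle point the calculation finds a 21.0 kcal/mol barrier in electronic energy above the complex of the two partners at ωB97M-V/def2-TZVP//B3LYP-D3(BJ)/def2-SVP in the gas phase. On the height of the climb, the blind forecast of 14.0 kcal/mol for the barrier in electronic energy above the complex of the two partners at ωB97M-V/def2-TZVP//B3LYP-D3(BJ)/def2-SVP in the gas phase lies 7.0 kcal/mol under the calculated value. The other end of the path has a reaction energy in electronic energy between the minima at the two ends of the path at ωB97M-V/def2-TZVP//B3LYP-D3(BJ)/def2-SVP in the gas phase that comes to -81.7 kcal/mol. The blind forecast of -68.0 kcal/mol for the reaction energy in electronic energy between the minima at the two ends of the path at ωB97M-V/def2-TZVP//B3LYP-D3(BJ)/def2-SVP in the gas phase lies 13.7 kcal/mol over the calculated value.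

Is that one barrier the only honest number for this saddle point? Walk through the kinds of energy with me. With the vibrational ground level included, going from electronic energy to electronic energy with zero-point energy at B3LYP-D3(BJ)/def2-SVP in the gas phase moves the barrier, counted from the complex of the two partners, by 0.2 kcal/mol, which counts as about the same. The enthalpy of activation is the enthalpy of the saddle point minus that of the starting minimum, thermal terms included. Here going from electronic energy to enthalpy at B3LYP-D3(BJ)/def2-SVP in the gas phase lowers the barrier, counted from the complex of the two partners, by 1.3 kcal/mol. Next you meet a 24.6 kcal/mol barrier in free energy (harmonic, 1 atm) above the complex of the two partners at ωB97M-V/def2-TZVP//B3LYP-D3(BJ)/def2-SVP in the gas phase. Treat the low modes differently and you have a 22.8 kcal/mol barrier in free energy (low modes after Grimme, 1 atm) above the complex of the two partners at ωB97M-V/def2-TZVP//B3LYP-D3(BJ)/def2-SVP in the gas phase. What about the standard state? Changing it leaves you with a 22.8 kcal/mol barrier in free energy (low modes after Grimme, 1 M) above the complex of the two partners at ωB97M-V/def2-TZVP//B3LYP-D3(BJ)/def2-SVP in the gas phase.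

Finally, keep the geometries and change the level. Side by side, the barrier in electronic energy above the complex of the two partners in the gas phase, always with the saddle point and the minima on both sides as optimised at B3LYP-D3(BJ)/def2-SVP, comes to 18.7 kcal/mol at B3LYP-D3(BJ)/def2-SVP, 21.3 kcal/mol at M06-2X/6-31G(d), 24.0 kcal/mol at M06-2X/def2-TZVP and 21.0 kcal/mol at ωB97M-V/def2-TZVP. Against the geometry's own level, set against B3LYP-D3(BJ)/def2-SVP, M06-2X/6-31G(d)//B3LYP-D3(BJ)/def2-SVP raises the barrier, counted from the complex of the two partners, by 2.6 kcal/mol, both in electronic energy in the gas phase. And with the other basis, set against B3LYP-D3(BJ)/def2-SVP, M06-2X/def2-TZVP//B3LYP-D3(BJ)/def2-SVP raises the barrier, counted from the complex of the two partners, by 5.3 kcal/mol, both in electronic energy in the gas phase.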